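Two bonds are at issue in `c1ccc2c(N[C@H](c3c[nH]c4[n:2]ccc-2c43)c2ccc(c(Br)c2)O)c1.c1cc(ccc1F)[CH2:6][Br:5]>>c1([CH2:6][n+:2]2c3[nH]cc4c3c(cc2)-c2c(cccc2)N[C@H]4c2cc(c(cc2)O)Br)ccc(F)cc1.[Br-:5]`: N2-C6 forms and C6-Br5 breaks. What happens here is a substitution of halide by the ring nitrogen of a pyridine-type ring.

Consider the reacting atoms as drawn. N2 is a nitrogen of a six-membered ring; it carries no hydrogen and has two ring carbons as neighbours. One of those carbons is also bonded to the nitrogen of the fused five-membered ring, and that nitrogen does carry a hydrogen. C6 is a methylene carbon: besides its two hydrogens, it holds Br5 and a benzene ring with a fluorine para to C6. The hydroxyl group and the aryl bromine of the substrate are attached to neither N2 nor C6. Both reactants are neutral as drawn. In the products, N2 bears a formal positive charge and holds C6, while Br5 stands apart as bromide with a formal negative charge.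

A sceptic needs several things that the drawing cannot supply. How long are N2-C6 and C6-Br5 in the transition state? What bond orders do they have there? Does either partner give up charge? How high does the barrier lie?

Any length at the saddle point needs its references. The fluorobenzyl bromide has a C6-Br5 distance of 1.96 Å at the path's reactant end, and the product has an N2-C6 length of 1.48 Å at the path's product end. The optimised saddle point has 1.94 Å for N2-C6 and 2.57 Å for C6-Br5 in the transition state.

Lengths are one measure and bond orders another: charges and Wiberg bond orders are from GFN2-xTB. What does each contact carry at the saddle point? The structure shows an N2-C6 bond order of 0.37 at the saddle and a C6-Br5 bond order of 0.45.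

Now the charge: which partner gives electrons? The substrate has given up charge at the transition state, and the fluorobenzyl bromide has taken up charge at the saddle point.

The height remains to be asked about. Behind energies and structures stands a neural network potential, OrbMol v2. Barriers count from the partners' complex, in gas-phase free energy (Grimme's treatment of low modes, at 298 K and 1 atm), if nothing else is said. For this step, the calculation gives a 33.9 kcal/mol barrier. The path was followed from one starting conformer. The potential imitates ωB97M-V in def2-TZVPD.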